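I start with what is drawn. The reactant is `CC(C)[C:7]([S:2][CH2:1][CH:5]=[CH2:8])=[CH2:6]`. S2 sits in the middle. On one side it holds the methylene C1, which continues to C5 and then to the terminal methylene C8. On the other side it holds C7, which carries an isopropyl group and a double bond to the terminal methylene C6. The product is `CC(C)[C:7](=[S:2])[CH2:6][CH2:8][CH:5]=[CH2:1]`. There the isopropyl group still sits on C7, and S2 has only C7 as a partner.

Now the bonds. C6-C8 forms. S2-C1 breaks. C7-S2 rises to a double bond. C1-C5 rises to a double bond. C6-C7 drops to a single bond. C5-C8 drops to a single bond. The reacting atoms form a ring of six atoms at the transition state, and its shape is a boat.

What would one expect from the structures alone? The forecaster reasoned that a shift of this kind around a cyclic array should pass over a single transition state with no intermediate. It reasoned that the carbon-sulfur bond is long and weak, so the cleavage of S2-C1 should run ahead of the making of C6-C8. The forecaster judged the driving force to be modest, so the transition state should sit near the middle of the path. The forecaster thought the isopropyl group would matter little for the barrier. It reasoned that the boat should cost more than a chair, and it expected a barrier raised by that penalty.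

I need conventions before I walk the path. For the energies, the level is B3LYP-D3(BJ)/def2-SVP in the gas phase and the energies are given in electronic energy, unless something else is named; a barrier is counted from the minimum at the reactant end of the path. For the bonds, the bond orders are of Wiberg's kind, in the IAO basis.

I go to a point on the reactant side and look at the two ends of the ring, C6 facing C8 and S2 holding C1. 24% into the stretch of the path in which the bonds change, the electronic energy at B3LYP-D3(BJ)/def2-SVP in the gas phase stands at 14.9 kcal/mol above the minimum at the reactant end of the path; C6-C8 is 2.58 Å long (bond order 0.09), S2-C1 is 2.14 Å long (0.76).

Next I look at the top of the climb, at the same two contacts. 53% into that stretch the energy stands at 23.3 kcal/mol; C6-C8 is 2.20 Å long (bond order 0.40), S2-C1 is 2.44 Å long (0.40).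

Where does that top lie on the path? The transition state comes at 53% of the stretch of the path in which the bonds change. On the position, the blind forecast that the transition state would be central holds: judged by how far the bond changes have come, the transition state is central.

How many stages are there? The forecast that the path would run in one stage holds: the path runs in one stage.

Now the sequence of the two bonds. S2-C1 reaches half of its change at 46% of the stretch of the path in which the bonds change, and C6-C8 reaches half of its change at 58% of that stretch. The blind forecast that S2-C1 would change before C6-C8 along the path has the numbers leaning in its favour: they put S2-C1 ahead, though not by enough on every measure for a firm call.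

That leaves the height. The path's own top corresponds to a barrier in electronic energy above the minimum at the reactant end of the path at B3LYP-D3(BJ)/def2-SVP in the gas phase that comes to 23.3 kcal/mol. On the same geometries, the second level returns a barrier in electronic energy above the minimum at the reactant end of the path at ωB97M-V/def2-TZVP//B3LYP-D3(BJ)/def2-SVP in the gas phase that comes to 31.7 kcal/mol. As for the height at the level of the geometry, the blind forecast of 28.0 kcal/mol for the barrier in electronic energy above the minimum at the reactant end of the path at B3LYP-D3(BJ)/def2-SVP in the gas phase was 4.7 kcal/mol too high.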